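Two bonds have to be made in `c1ccc([C:7]#[N+:1][S-:9])cc1.CCS[CH:5]=[CH2:8]>>CCS[C@H:5]1[C:7](c2ccccc2)=[N:1][S:9][CH2:8]1`: C7-C5 and S9-C8. None of the drawn bonds breaks. C5-C8 drops to a single bond. C7-N1 is drawn triple on the left and double on the right.

The step drawn here, read from left to right, is a 1,3-dipolar cycloaddition of a nitrile sulfide to an alkene.

I read the partners now. C7 carries the phenyl ring and is bonded to N1, and N1 is bonded to S9. As drawn, N1 bears the positive charge and S9 the negative one. In the alkene, C5 carries the ethylthio group and C8 is the methylene end. Linking C7 to C5 and S9 to C8 closes a five-membered ring of C5, C7, N1, S9 and C8.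

I need numbers next. The saddle point and the minima on both sides were optimised at B3LYP-D3(BJ)/def2-SVP. Every other level is a single point on those structures. Here the level is B3LYP-D3(BJ)/def2-SVP in the gas phase, energies are told in electronic energy and a barrier is measured from the separated molecules, save where something else is named. How high is the barrier? What is the reaction energy? How far does each number differ from level to level?

The calculation gives a 5.9 kcal/mol barrier at B3LYP-D3(BJ)/def2-SVP in the gas phase, in electronic energy, above the separated molecules. The step comes with a reaction energy of -44.5 kcal/mol at B3LYP-D3(BJ)/def2-SVP in the gas phase, in electronic energy, between the separate, relaxed molecules of the two sides.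

I begin with the basis sets and change nothing else. The first alternative brings a 6.6 kcal/mol barrier at B3LYP-D3(BJ)/6-31G(d)//B3LYP-D3(BJ)/def2-SVP in the gas phase, in electronic energy, above the separated molecules. Its reaction energy is a reaction energy of -44.5 kcal/mol at B3LYP-D3(BJ)/6-31G(d)//B3LYP-D3(BJ)/def2-SVP in the gas phase, in electronic energy, between the separate, relaxed molecules of the two sides. In electronic energy in the gas phase, the change from B3LYP-D3(BJ)/def2-SVP to B3LYP-D3(BJ)/6-31G(d)//B3LYP-D3(BJ)/def2-SVP moves the barrier, counted from the separated molecules, by 0.7 kcal/mol: the two values count as about the same.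

I take the second alternative. Here I find a 9.3 kcal/mol barrier at B3LYP-D3(BJ)/def2-TZVP//B3LYP-D3(BJ)/def2-SVP in the gas phase, in electronic energy, above the separated molecules. Beside it stands a reaction energy of -39.6 kcal/mol at B3LYP-D3(BJ)/def2-TZVP//B3LYP-D3(BJ)/def2-SVP in the gas phase, in electronic energy, between the separate, relaxed molecules of the two sides. In electronic energy in the gas phase, the change from B3LYP-D3(BJ)/def2-SVP to B3LYP-D3(BJ)/def2-TZVP//B3LYP-D3(BJ)/def2-SVP raises the barrier, counted from the separated molecules, by 3.4 kcal/mol.

Now I turn to another functional, starting from the basis set of the geometry's own level. This one gives a 5.2 kcal/mol barrier at PBE0-D3(BJ)/def2-SVP//B3LYP-D3(BJ)/def2-SVP in the gas phase, in electronic energy, above the separated molecules. With it comes a reaction energy of -53.2 kcal/mol at PBE0-D3(BJ)/def2-SVP//B3LYP-D3(BJ)/def2-SVP in the gas phase, in electronic energy, between the separate, relaxed molecules of the two sides. In electronic energy in the gas phase, the change from B3LYP-D3(BJ)/def2-SVP to PBE0-D3(BJ)/def2-SVP//B3LYP-D3(BJ)/def2-SVP moves the barrier, counted from the separated molecules, by 0.7 kcal/mol: the two values count as about the same.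

I keep that functional and change its basis set. I get an 8.2 kcal/mol barrier at PBE0-D3(BJ)/def2-TZVP//B3LYP-D3(BJ)/def2-SVP in the gas phase, in electronic energy, above the separated molecules. The step now has a reaction energy of -49.9 kcal/mol at PBE0-D3(BJ)/def2-TZVP//B3LYP-D3(BJ)/def2-SVP in the gas phase, in electronic energy, between the separate, relaxed molecules of the two sides. In electronic energy in the gas phase, the change from B3LYP-D3(BJ)/def2-SVP to PBE0-D3(BJ)/def2-TZVP//B3LYP-D3(BJ)/def2-SVP raises the barrier, counted from the separated molecules, by 2.3 kcal/mol.

One level remains. It has a 10.5 kcal/mol barrier at ωB97X-D/def2-SVP//B3LYP-D3(BJ)/def2-SVP in the gas phase, in electronic energy, above the separated molecules. Its reaction energy is a reaction energy of -50.2 kcal/mol at ωB97X-D/def2-SVP//B3LYP-D3(BJ)/def2-SVP in the gas phase, in electronic energy, between the separate, relaxed molecules of the two sides. In electronic energy in the gas phase, the change from B3LYP-D3(BJ)/def2-SVP to ωB97X-D/def2-SVP//B3LYP-D3(BJ)/def2-SVP raises the barrier, counted from the separated molecules, by 4.6 kcal/mol.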